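`N#CCC1(CC#N)C[C:2](=[O+:3][O-:6])C1`

Two methylene groups flank the reacting carbon, C2, in the step as drawn: `N#CCC1(CC#N)C[C:2](=[O+:3][O-:6])C1>>N#CCC1(CC#N)C[C:2]2(C1)[O:3][O:6]2`. As drawn, from left to right, this step is a closure of a carbonyl oxide to a dioxirane.

What does the reactant hold around C2? The reactant, `N#CCC1(CC#N)C[C:2](=[O+:3][O-:6])C1`, is the carbonyl oxide. C2 is a member of a four-membered carbon ring and bears no hydrogen. The ring carbon opposite C2 bears two cyanomethyl groups, each a methylene group carrying a cyano group. Outside the ring, C2 is double-bonded to O3, and O3 is single-bonded to the terminal oxygen, O6. O3 carries the formal positive charge and O6 the formal negative charge.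

Which bonds change? C2-O6 forms, joining the carbon to the terminal oxygen. C2-O3 drops to a single bond.

What is new in the product? The dioxirane `N#CCC1(CC#N)C[C:2]2(C1)[O:3][O:6]2` has a three-membered ring of C2, O3 and O6, and C2 is the one atom it shares with the four-membered carbon ring. C2 now bears two oxygens, and neither oxygen carries a formal charge.

In this class one molecule passes through the saddle point; its barriers here are measured from the reactant at its lowest located minimum, at B3LYP-D3(BJ)/def2-SVP, gas phase, on that level's own geometries and harmonic frequencies. To the electronic barrier is added the change in zero-point energy, the energy that a molecule's vibrations keep even at absolute zero. On this step a correction of -0.7 kcal/mol links the electronic barrier, 20.0 kcal/mol, to the barrier with zero-point energy, 19.3 kcal/mol. Among 32 steps of this class the correction runs from -1.4 kcal/mol to -0.7 kcal/mol in four cases of five, with -0.9 kcal/mol as its median; the step told here lies at the upper end of that range. Once 0.9 kcal/mol was taken off, the electronic barrier came within the margin, 0.5 kcal/mol, of the barrier with zero-point energy in at least four of five counted steps; estimate a further step likewise. The rule's answer for this step is 19.1 kcal/mol, the calculated barrier 19.3 kcal/mol; they part by 0.2 kcal/mol: inside the margin.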